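Bonds to make and break, read off `C1C[C:1](=[O+:2][O-:9])C1.COC(=O)CCC[SH:3]>>COC(=O)CCC[S:3][C:1]1([O:2][OH:9])CCC1`: C1-S3 and O9-H3 form, S3-H3 breaks. As drawn, from left to right, this step is an addition of the S-H bond of a single thiol molecule across a carbonyl oxide, computed in the gas phase.

Note what the structures show. In `[O-:9][O+:2]=[C:1]1CCC1`, C1 is a member of a four-membered ring and carries O2, which has the formal plus charge, and O9, with the formal minus charge, hangs on O2. C1-O2 drops to a single bond. In `COC(=O)CCC[S:3][C:1]1([O:2][OH:9])CCC1` the ring is still there, C1 now bears S3 and O2, and O9 carries the former H3. The ester group of `COC(=O)CCCS` stays as drawn.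

The saddle point and the minima on both sides were optimised at B3LYP-D3(BJ)/def2-SVP in gas phase; every other level here is a single point on those geometries. Open questions for my notes: what does each change of level do to the barrier, and what height stands at each level? Energies are given in electronic energy at B3LYP-D3(BJ)/def2-SVP in the gas phase and a barrier is counted from the complex of the two partners, unless something else is named.

Shifts go down before the barriers themselves. Begin with the same functional and dispersion term on another basis set. In the calculation, from B3LYP-D3(BJ)/def2-SVP to B3LYP-D3(BJ)/def2-TZVP//B3LYP-D3(BJ)/def2-SVP the barrier, counted from the complex of the two partners, rises by 1.3 kcal/mol; both barriers are in electronic energy in the gas phase. Now take the dispersion term away and keep the basis set of the geometry's own level. As computed, at B3LYP-D3(BJ)/def2-SVP, in electronic energy, the D3(BJ) dispersion term moves the barrier, counted from the complex of the two partners, by 0.9 kcal/mol: the two values count as about the same. Next is B3LYP/6-31G(d), with the dispersion term absent and another basis set. On the same geometries, from B3LYP-D3(BJ)/def2-SVP to B3LYP/6-31G(d)//B3LYP-D3(BJ)/def2-SVP the barrier, counted from the complex of the two partners, rises by 1.7 kcal/mol; both barriers are in electronic energy in the gas phase. Then M06-2X/6-31G(d) puts another functional on that same basis set. Again on those geometries, from B3LYP-D3(BJ)/def2-SVP to M06-2X/6-31G(d)//B3LYP-D3(BJ)/def2-SVP the barrier, counted from the complex of the two partners, rises by 2.5 kcal/mol; both barriers are in electronic energy in the gas phase.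

Now the heights, in the same order. The geometry's own level stands at a 1.7 kcal/mol barrier at B3LYP-D3(BJ)/def2-SVP in the gas phase, in electronic energy, above the complex of the two partners. With the other basis set the calculation has a 3.0 kcal/mol barrier at B3LYP-D3(BJ)/def2-TZVP//B3LYP-D3(BJ)/def2-SVP in the gas phase, in electronic energy, above the complex of the two partners. With the dispersion term taken away there stands a 2.6 kcal/mol barrier at B3LYP/def2-SVP//B3LYP-D3(BJ)/def2-SVP in the gas phase, in electronic energy, above the complex of the two partners. Next comes a 3.4 kcal/mol barrier at B3LYP/6-31G(d)//B3LYP-D3(BJ)/def2-SVP in the gas phase, in electronic energy, above the complex of the two partners. The last of the five is a 4.2 kcal/mol barrier at M06-2X/6-31G(d)//B3LYP-D3(BJ)/def2-SVP in the gas phase, in electronic energy, above the complex of the two partners.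

And the energy between the two ends of the path, level by level? The geometry's own level comes to a -35.0 kcal/mol reaction energy at B3LYP-D3(BJ)/def2-SVP in the gas phase, in electronic energy, between the minima at the two ends of the path. The other basis set brings a -32.8 kcal/mol reaction energy at B3LYP-D3(BJ)/def2-TZVP//B3LYP-D3(BJ)/def2-SVP in the gas phase, in electronic energy, between the minima at the two ends of the path. With the dispersion term taken away, the entry is a -32.4 kcal/mol reaction energy at B3LYP/def2-SVP//B3LYP-D3(BJ)/def2-SVP in the gas phase, in electronic energy, between the minima at the two ends of the path. Next stands a -31.2 kcal/mol reaction energy at B3LYP/6-31G(d)//B3LYP-D3(BJ)/def2-SVP in the gas phase, in electronic energy, between the minima at the two ends of the path. The closing entry is a -41.0 kcal/mol reaction energy at M06-2X/6-31G(d)//B3LYP-D3(BJ)/def2-SVP in the gas phase, in electronic energy, between the minima at the two ends of the path.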